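Phenyl member: `C/[N:4]=[N+:8](\C)[N-:3]c1ccccc1.Br[C:7]#[CH:2]>>C[N:4]1[N:8](C)[N:3](c2ccccc2)[C:7](Br)=[CH:2]1`

Pentafluorophenyl member: `C/[N:4]=[N+:8](\C)[N-:3]c1c(F)c(F)c(F)c(F)c1F.Br[C:7]#[CH:2]>>C[N:4]1[N:8](C)[N:3](c2c(F)c(F)c(F)c(F)c2F)[C:7](Br)=[CH:2]1`

The two reactions shown share their class: either one, taken from left to right as drawn, is a 1,3-dipolar cycloaddition of an azimine to an alkyne.

One group separates the two: the phenyl member has a phenyl ring on N3, and the pentafluorophenyl member has a pentafluorophenyl ring there, with fluorine on all five ring carbons that are not bonded to N3. The left-hand side of each reaction is two separate molecules. One is the azimine, an open chain of three nitrogens, N4, N8 and N3, drawn with a double bond N4-N8, a single bond N8-N3, a formal plus charge on N8 and a formal minus charge on N3. The other is bromoethyne, with the triple bond C2-C7, bromine on C7 and hydrogen on C2. The right-hand side of each is one molecule, a five-membered ring of N4, N8, N3, C7 and C2, drawn with no formal charges. The right-hand side has two new bonds, N4-C2 and N3-C7. No bond between labelled atoms is gone outright. N4-N8 drops to a single bond, and C2-C7 is drawn as a double bond on the right, where the left has a triple bond. The changed group stands on N3 on both sides, directly on an atom that takes a new bond; on the right, N3 is a ring atom with C7 and N8 as neighbours. The five fluorines are further off, with the ring carbon bonded to N3 lying between them and N3.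

For both members the reaction energy is taken between the separate, relaxed molecules of the two sides, right-hand side less left-hand side; the reaction energies compared are electronic ones, for the gas phase; the four numbers rest on the structures optimised at B3LYP-D3(BJ)/def2-SVP; lower means further towards the negative; at 1.0 kcal/mol or less apart, two reaction energies are too close to call.

The phenyl member's reaction energy at B3LYP-D3(BJ)/def2-SVP amounts to -59.2 kcal/mol, the pentafluorophenyl member's to -58.7 kcal/mol, 0.5 kcal/mol from each other: no lower member is named.

At ωB97M-V/def2-TZVP the phenyl member shows a reaction energy of -61.1 kcal/mol, the pentafluorophenyl member one of -57.4 kcal/mol; the two differ by 3.7 kcal/mol, with the phenyl member the lower.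

The difference, the pentafluorophenyl member's reaction energy less the phenyl member's, is what a formal exchange would cost or give: the pentafluorophenyl member's reaction forwards together with the phenyl member's backwards.

Between B3LYP-D3(BJ)/def2-SVP and ωB97M-V/def2-TZVP the shifts in reaction energy are -1.9 kcal/mol for the phenyl member, +1.3 kcal/mol for the pentafluorophenyl member; with its sign, the difference is +0.5 kcal/mol before and +3.7 kcal/mol after the change, 3.2 kcal/mol apart.

In this class, where 570 pairs of 377 reactions are counted, the median sizes are 1.6 kcal/mol for the shift of a reaction energy and 1.1 kcal/mol for the change of a difference; in eight pairs out of ten the change stays at 2.0 kcal/mol or less; 447 pairs can be ranked at B3LYP-D3(BJ)/def2-SVP, and at ωB97M-V/def2-TZVP the ranking is unchanged in 417, reversed in 1 and lost, as too close, in 29; this pair is one of the pairs counted for the class.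

For a pair of the class that was not counted, the difference at B3LYP-D3(BJ)/def2-SVP is kept as the estimate at ωB97M-V/def2-TZVP, with 2.0 kcal/mol either way covering eight cases out of ten; the ranking is kept in 417 of 447 ranked pairs; a difference changes by 1.1 kcal/mol in the median, a reaction energy on its own shifts by 1.6 kcal/mol: more, though not twice as much; the accuracy of either level is not what these counts test.

In this pair the difference changes by 3.2 kcal/mol, outside the rule's 2.0 kcal/mol; at B3LYP-D3(BJ)/def2-SVP no lower member can be named, while at ωB97M-V/def2-TZVP the phenyl member lies lower.

How often such an estimate holds was counted on some computed cases of the class; for further cases it may hold less often.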